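`C[Si:5](C)(C)[N:8]1CC[C:6]1=[O:2]`

Start with the drawing and look at N8. It carries a trimethylsilyl group through Si5, and its neighbour in the ring is the carbonyl carbon C6, which holds O2. The ring has four atoms, two of them methylene carbons. Now the reaction as drawn: `C[Si:5](C)(C)[N:8]1CC[C:6]1=[O:2]>>C[Si:5](C)(C)[O:2][C:6]1=[N:8]CC1`.

As drawn, from left to right, this step is a 1,3-shift of a silyl group from nitrogen to oxygen.

What has to change? Si5-O2 forms, Si5-N8 breaks, C6-O2 drops to a single bond and N8-C6 rises to a double bond. The methylene carbons keep their bonds as drawn.

What would you forecast from the structures alone? The forecaster reasoned that the strong silicon-oxygen bond should bring the product out below the reactant. The forecaster argued that the small ring should leave the nitrogen with less amide delocalization to give up. Silicon was thought to need a stretched bond to nitrogen before oxygen could bind well. The forecaster assumed that the ring would add geometric constraint at nitrogen.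

So how high is the climb? One convention comes ahead of any number: unless something else is named, an energy here is an electronic energy at ωB97M-V/def2-TZVP on geometries from B3LYP-D3(BJ)/def2-SVP in the gas phase, and a barrier is counted from the reactant at its lowest located minimum.

For this shift of silicon, the calculation gives a 34.9 kcal/mol barrier in electronic energy above the reactant at its lowest located minimum at ωB97M-V/def2-TZVP//B3LYP-D3(BJ)/def2-SVP in the gas phase.

The blind forecast of 30.0 kcal/mol for the barrier in electronic energy above the reactant at its lowest located minimum at ωB97M-V/def2-TZVP//B3LYP-D3(BJ)/def2-SVP in the gas phase lies 4.9 kcal/mol under the calculated value.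

Is that the only number you could quote for this saddle point? Go through the kinds of energy one at a time. Zero-point energy is the vibrational energy that a molecule keeps even at absolute zero. With that term included, you have a 34.5 kcal/mol barrier in electronic energy with zero-point energy above the reactant at its lowest located minimum at ωB97M-V/def2-TZVP//B3LYP-D3(BJ)/def2-SVP in the gas phase. Take enthalpy, and you arrive at a 34.0 kcal/mol barrier in enthalpy above the reactant at its lowest located minimum at ωB97M-V/def2-TZVP//B3LYP-D3(BJ)/def2-SVP in the gas phase. Free energy is the next stop, and there you find a 35.7 kcal/mol barrier in free energy (harmonic, 1 atm) above the reactant at its lowest located minimum at ωB97M-V/def2-TZVP//B3LYP-D3(BJ)/def2-SVP in the gas phase. What about the low modes? Their treatment after Grimme brings a 35.3 kcal/mol barrier in free energy (low modes after Grimme, 1 atm) above the reactant at its lowest located minimum at ωB97M-V/def2-TZVP//B3LYP-D3(BJ)/def2-SVP in the gas phase. Then comes the standard state, where the harmonic treatment brings a 35.7 kcal/mol barrier in free energy (harmonic, 1 M) above the reactant at its lowest located minimum at ωB97M-V/def2-TZVP//B3LYP-D3(BJ)/def2-SVP in the gas phase. With the low modes after Grimme, that same standard state brings a 35.3 kcal/mol barrier in free energy (low modes after Grimme, 1 M) above the reactant at its lowest located minimum at ωB97M-V/def2-TZVP//B3LYP-D3(BJ)/def2-SVP in the gas phase.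

From where do you count? Start at the reactant end of the path itself, and the calculation reports a 34.9 kcal/mol barrier in electronic energy above the minimum at the reactant end of the path at ωB97M-V/def2-TZVP//B3LYP-D3(BJ)/def2-SVP in the gas phase.

And where does the step lead? The path ends with a reaction energy of 8.2 kcal/mol in electronic energy between the minima at the two ends of the path at ωB97M-V/def2-TZVP//B3LYP-D3(BJ)/def2-SVP in the gas phase. The separate molecules show a reaction energy of 8.2 kcal/mol in electronic energy between the separate, relaxed molecules of the two sides at ωB97M-V/def2-TZVP//B3LYP-D3(BJ)/def2-SVP in the gas phase. A second level gives a reaction energy of 12.4 kcal/mol in electronic energy between the minima at the two ends of the path at B3LYP-D3(BJ)/def2-SVP in the gas phase.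

The blind forecast of -4.0 kcal/mol for the reaction energy in electronic energy between the separate, relaxed molecules of the two sides at ωB97M-V/def2-TZVP//B3LYP-D3(BJ)/def2-SVP in the gas phase lies 12.2 kcal/mol under the calculated value.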